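`FC(F)(F)OC[C:8](COC(F)(F)F)=[O+:5][O-:3].CC[OH:1]`

C8-O1, O3-H1 and O1-H1 are the bonds to be made or broken in `FC(F)(F)OC[C:8](COC(F)(F)F)=[O+:5][O-:3].CC[OH:1]>>CC[O:1][C:8](COC(F)(F)F)(COC(F)(F)F)[O:5][OH:3]`.

As drawn, from left to right, this step is an addition of the O-H bond of a single water or alcohol molecule across a carbonyl oxide, computed in the gas phase.

What is the carbonyl oxide here? It is `[O-:3][O+:5]=[C:8](COC(F)(F)F)COC(F)(F)F`. At its centre stands C8, which carries two methylene groups and a double bond to O5. O5 bears a positive formal charge and is joined to O3, which bears a negative one. Each methylene carbon carries an ether oxygen, and each of these oxygens carries a trifluoromethyl group, which makes the two arms on C8 identical as drawn.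

What is the partner? It is ethanol, `CC[OH:1]`. Its O1 carries an ethyl group and H1.

What changes at C8? C8-O1 forms, joining the oxygen of ethanol to the centre of the carbonyl oxide. C8-O5 drops to a single bond. On the product side, C8 has four neighbours: O1, O5 and the two methylene carbons.

What becomes of H1? It passes from O1 to O3. O1-H1 breaks and O3-H1 forms. O1 now links the ethyl group to C8, and O3 is the end of a hydroperoxide group attached to C8 through O5.

What stands on the right-hand side? There is one molecule, `CC[O:1][C:8](COC(F)(F)F)(COC(F)(F)F)[O:5][OH:3]`, an ethoxy group and a hydroperoxide group sharing C8. It carries no formal charge on O5 or O3, or anywhere else as drawn.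

The comparison is of electronic energies in the gas phase; the geometries come from B3LYP-D3(BJ)/def2-SVP and stay the same at both levels; reaction energies are differences between the separate, relaxed molecules of the two sides.

This step's reaction energy is -44.8 kcal/mol at B3LYP/def2-SVP and -50.2 kcal/mol at B3LYP-D3(BJ)/def2-SVP; that is a shift of -5.4 kcal/mol.

Among the 124 steps counted for this class, the median shift is -4.9 kcal/mol and eight of ten fall between -6.9 kcal/mol and -2.9 kcal/mol; this step, not one of those counted, lies inside that span.

As to a further step of the class, take 4.9 kcal/mol off the value at B3LYP/def2-SVP, and the result estimates that step's reaction energy at B3LYP-D3(BJ)/def2-SVP, usually to within 2.0 kcal/mol, as far as that span reaches from the median; it is the shift's spread that the margin measures: how near either level comes to the true value is another matter.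

For this step the rule yields -44.8 kcal/mol less 4.9 kcal/mol, that is -49.7 kcal/mol; at B3LYP-D3(BJ)/def2-SVP the calculation gives -50.2 kcal/mol, a gap of 0.5 kcal/mol, inside the margin; if the 4.9 kcal/mol is left out, the gap comes to 5.4 kcal/mol.

How often such an estimate holds was counted on some computed cases of the class; for further cases it may hold less often.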